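`N#C[C:1](/[CH:4]=[CH:6]\[CH:9]=[CH2:5])=[CH2:7]`

The bonds to be made and broken, C5-C7 among them, can be read from the labels of `N#C[C:1](/[CH:4]=[CH:6]\[CH:9]=[CH2:5])=[CH2:7]>>N#C[C:1]1=[CH:4][CH:6]=[CH:9][CH2:5][CH2:7]1`.

The step drawn here, read from left to right, is a 6 pi electrocyclic ring closure.

What is the reactant? `[CH2:5]=[CH:9]/[CH:6]=[CH:4]\[C:1](=[CH2:7])C#N` is an open chain of six carbons, C7, C1, C4, C6, C9 and C5 in that sequence, with a cyano group as its one branch. Its double bonds are C1-C7, C6-C4 and C5-C9. The links between them, C4-C1 and C9-C6, are single bonds. As drawn, C1 and C9 stand cis across C6-C4.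

What sits at each reacting atom? C7 and C5 are the two ends of the chain, each a methylene end with two hydrogens. C4, C6 and C9 carry one hydrogen each. C1 carries no hydrogen: its three neighbours are C7, C4 and the carbon of the cyano group.

Which bond is new? The two chain ends join: C5-C7 forms. No bond breaks, and no hydrogen changes its carbon. The cyano group stands on C1 on both sides of the arrow.

Which bonds change their order? C4-C1 rises to a double bond, and C9-C6 rises to a double bond. C1-C7 drops to a single bond, C6-C4 drops to a single bond, and C5-C9 drops to a single bond.

What is new in the product? `N#C[C:1]1=[CH:4][CH:6]=[CH:9][CH2:5][CH2:7]1` holds a six-membered ring of carbons. C5 and C7 are now ring methylene groups bonded to each other, and C1 bears the cyano group on a ring double bond.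

Counted from the reactant at its lowest located minimum: electronic energies, gas phase, geometries from B3LYP-D3(BJ)/def2-SVP throughout.

-0.1 kcal/mol: by so much this step's barrier moves from M06-2X/def2-TZVP, 26.7 kcal/mol, to ωB97M-V/def2-TZVP, 26.6 kcal/mol.

In its class, 171 steps computed alike, the same change comes to -0.4 kcal/mol in the median and to between -1.0 kcal/mol and +0.2 kcal/mol in eight of ten: this step lies inside that span.

A small median move, -0.4 kcal/mol: what counts on a next step of this class computed alike is the allowance, 0.6 kcal/mol around the barrier at M06-2X/def2-TZVP with the median added: it held in eight of ten or more of these steps.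

On this step itself 26.7 kcal/mol with the median added gives 26.3 kcal/mol, 0.3 kcal/mol from the 26.6 kcal/mol at ωB97M-V/def2-TZVP: within that allowance; without the median added the miss is 0.1 kcal/mol; this step is one of the 171 steps counted.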